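Can you take me through these two reactions, from what the drawings show to what the calculation gives for each?

Gladly, and we begin with the drawings themselves: the first reaction is `C/[CH:7]=[CH:10]/[C:13](N)=[CH2:3].C#[CH:5]>>C#[C:5][CH:7](C)/[CH:10]=[C:13](/N)[CH3:3]`, and the second reaction is `N[C:1](N)=[N:9]O.C[C:6](N)=[O:12]>>C[C:6]1(N)[O:12][C:1](N)(N)[N:9]1O`. Keep both in view while we read them atom by atom.

Take the first reaction on its own. A diene meets ethyne. Read the diene along its chain: C3 is a methylene end, double bonded to C13; C13 bears an amino group and is joined to C10; C10 is double bonded to C7; and C7 carries a methyl group. Ethyne is a carbon-carbon triple bond with a hydrogen on each carbon, and the labels pick out one of those carbons, C5, with its hydrogen, H5.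

Now look across the arrow and ask where each labelled atom has gone. C5 is attached to C7 in the product, with its triple bond still drawn. The former H5 sits on C3, and the methylene end has become a methyl group. That gives three bonds to name: C7-C5 forms, C3-H5 forms and C5-H5 breaks. The chain of the diene shifts its double bonds as well: C7-C10 drops to a single bond, C13-C10 rises to a double bond, and C3-C13 drops to a single bond. At the transition state the reacting atoms form a ring of six atoms: C3, C13, C10, C7, C5 and H5. The product has one carbon-carbon double bond, between C13 and C10, and the amino group stays on C13. What is there at the end that was not there at the start is a chain branched at C7, which now carries the methyl group, a hydrogen and an ethynyl group.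

All barriers here stand at ωB97M-V/def2-TZVP on geometries from B3LYP-D3(BJ)/def2-SVP in the gas phase; each barrier is counted from the separated molecules. A frequency calculation at B3LYP-D3(BJ)/def2-SVP gives the zero-point and thermal terms; the temperature is 298.15 K. The first reaction's barrier in kcal/mol: electronic energy 41.1; with zero-point energy 40.9; enthalpy 39.8; free energy (harmonic, 1 atm) 51.3; free energy (low modes after Grimme, 1 M) 49.5.

Now the second reaction, which puts other atoms to work. One partner has a central carbon, C1, that bears two amino groups and is double bonded to N9, and N9 carries a hydroxy group. The other partner is acetamide: C6 bears a methyl group and an amino group and is double bonded to O12.

Across the arrow, these four named atoms stand in a ring. C6-N9 forms and O12-C1 forms. C6-O12 drops to a single bond, and C1-N9 drops to a single bond. No bond breaks outright here: atoms joined at the start stay joined at the end. The product holds a ring of four atoms, running C6, O12, C1, N9 and back to C6. At the transition state the reacting atoms form a ring of four atoms too. Each ring atom keeps its groups: C6 its methyl and amino groups, C1 its two amino groups, and N9 its hydroxy group.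

From electronic energy to free energy, the second reaction's barrier in kcal/mol reads 36.9 (electronic energy), 37.8 (zero-point energy added), 36.5 (enthalpy), 52.1 (free energy, harmonic, 1 atm), 49.9 (free energy, low modes after Grimme, 1 M). Moving the standard state from 1 atm to 1 M lowers both free-energy barriers by 1.9 kcal/mol at 298.15 K (RT ln 24.46): in each reaction two molecules become one saddle point. Apart from the standard state, the last step moves the first reaction's barrier by +0.1 and the second's by -0.3 kcal/mol: the low modes' treatment after Grimme.

Return to the drawings and lay them next to each other. Each reaction forms two bonds. The first product is an open chain with a triple bond at one end, and the second product is a ring bearing amino groups and a hydroxy group. The atoms at work in the first reaction are carbons and one hydrogen, while those in the second reaction are two carbons, a nitrogen and an oxygen. Both reactions carry amino groups beside the changing bonds. Read from those changing bonds, in the first reaction a hydrogen is among the atoms whose bonds form or break, in the second reaction none is; both start from two molecules and end as one; the two are paired because their electronic barriers lie within 5.0 kcal/mol, their heavy atoms within three, they share no molecule and are not of one class. In electronic energy the first reaction's barrier is the higher by 4.2 kcal/mol; in free energy (low modes after Grimme, 1 M) the two lie within 1.0 kcal/mol of each other: the gap has closed to within that mark. Zero-point energy changes the first reaction's barrier less the second's by -1.1, the step to enthalpy by +0.2, the step to free energy by -4.1 and the last step by +0.4 kcal/mol: -4.6 kcal/mol in all, from +4.2 kcal/mol in electronic energy to -0.4 kcal/mol in free energy (low modes after Grimme, 1 M); a plus raises the first reaction's barrier against the second's. No other step moves the gap as far as the step to free energy does; in 42 of every 100 pairs of this kind (a hydrogen at the changing bonds in one reaction alone; both from two molecules to one) chosen as this one is, computed alike, in which one step leads at all, the same step leads. Going from enthalpy to free energy (harmonic, 1 atm) moves the second reaction's barrier by +15.6 and the first reaction's by +11.5 kcal/mol: the second reaction's step is the higher by 4.1 kcal/mol. The first reaction's step from enthalpy to free energy (harmonic, 1 atm), +11.5 kcal/mol, by its parts: +10.4 from translation, +2.7 from rotation, -1.6 kcal/mol from vibrations. The second reaction: translation +10.9, rotation +6.1, vibrations -1.4 kcal/mol: together the step of +15.6 kcal/mol from enthalpy to free energy (harmonic, 1 atm). Of the two parts of this step, only in the motion of whole molecules (translation and rotation) do the two reactions differ by more than 0.5 kcal/mol: by 3.9 kcal/mol; not in the vibrations; in 82 of 100 pairs of this kind in which this step leads the larger of the two differences comes from the motion of whole molecules. In this pair, as in 67 of 100 of its kind, the lower zero-point step is that of the reaction with a hydrogen among the atoms whose bonds form or break; here every pair of the kind is counted, whichever step leads, and only the two zero-point steps are compared.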